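The question is what barrier the step `C[CH2:8]C[C@H:6](C)[O:2]N>>C[C@@H:8]1C[C@@H:6]1C.N[OH:2]` has in two kinds of calculation on one set of geometries, where it stands among the steps of its class, and what to allow for on a next step of that class. As drawn, C6 bears a methyl group, one hydrogen and the oxygen O2, and O2 carries an amino group; C8 is a methylene carbon that bears a methyl group and the hydrogen H8, and an unlabelled methylene carbon links C6 and C8. The bonds that change in this step: a carbon-carbon bond forms, a hydrogen-oxygen bond forms, a carbon-hydrogen bond breaks and a carbon-oxygen bond breaks; the members of its class, steps that start from one molecule, drawn from two public data sets and recomputed here, share this pattern. Membership goes by the changing bonds and by which of them share an atom, not by what else the molecule bears; the largest member has 10 non-hydrogen atoms. The reactant `C[CH2:8]C[C@H:6](C)[O:2]N` is an open chain of five carbons, and the step splits this one molecule into two. C6-O2 breaks, and O2 departs with its amino group. C8-H8 breaks and O2-H8 forms, which hands H8 from carbon to oxygen. C6-C8 forms. At the saddle point the reacting atoms C6, O2, H8 and C8 form a ring of four atoms. New in the hydrocarbon product `C[C@@H:8]1C[C@@H:6]1C` is a ring of three carbons, in which C6 and C8 each bear a methyl group and one hydrogen; in hydroxylamine, `N[OH:2]`, O2 now bears the former H8 beside the amino group. Barriers from the minimum at the reactant end of the path, in electronic energy, in the gas phase, on geometries optimised at B3LYP-D3(BJ)/def2-SVP. This step's barrier is 84.0 kcal/mol at B3LYP-D3(BJ)/def2-SVP and 89.9 kcal/mol at ωB97M-V/def2-TZVP: it moves by +5.9 kcal/mol. Eight of ten of the 37 steps of its class computed alike show a move between +0.9 kcal/mol and +3.9 kcal/mol, with a median of +2.1 kcal/mol: this step lies over the upper end of that span. To estimate the barrier at ωB97M-V/def2-TZVP of a next step computed alike, take its barrier at B3LYP-D3(BJ)/def2-SVP, add the median of the class and keep 1.8 kcal/mol as allowance; eight of ten or more of the counted steps lay inside. With nothing added this step's barriers at B3LYP-D3(BJ)/def2-SVP and at ωB97M-V/def2-TZVP lie 5.9 kcal/mol apart; with the median added the sum reads 86.1 kcal/mol and misses by 3.8 kcal/mol: outside the allowance. This step is itself among the 37 steps counted.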